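`[cH:10]1[cH:5][cH:1][n:8][n:7][cH:4]1.CS/[CH:3]=[CH:9]/C>>CS[C@@H:3]1[C@@H:4]2[CH:10]=[CH:5][C@@H:1]([N:8]=[N:7]2)[C@H:9]1C`

`[cH:10]1[cH:5][cH:1][n:8][n:7][cH:4]1.C/[CH:9]=[CH:3]/C>>C[C@H:9]1[C@@H:1]2[CH:5]=[CH:10][C@@H:4]([N:7]=[N:8]2)[C@@H:3]1C`

One class holds both reactions shown: taken from left to right as drawn, either one is a Diels-Alder reaction of an azine with an alkene or allene.

Both reactions start from the same six-membered ring with two neighbouring nitrogen atoms, and in each that ring meets an open-chain alkene with a methyl group on C9. In both, the right-hand side is one molecule, a bicycle with C1 and C4 as its bridgeheads. Three two-atom bridges join these: C5 and C10, N8 and N7, C9 and C3. The right-hand side has two bonds that the left-hand side lacks: C1-C9 is a new bond, and C4-C3 is a new bond. No pair of atoms loses its bond altogether. C9-C3 drops to a single bond, and so do C1-N8, N7-C4, C5-C1 and C10-C4. N8-N7 rises to a double bond, and C10-C5 rises to a double bond. The one group that changes stands on C3: the methylthio member carries a methylthio group there, joined through sulfur, and the methyl member carries a methyl group. On each side of each reaction that group sits directly on an atom whose bonds change: on the left on an alkene carbon, on the right on the bridge carbon bound to C4 and C9.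

The four reaction energies are electronic energies, computed for the gas phase; lower means more negative or less positive, and a lower member is named only where the two differ by more than 1.0 kcal/mol; the four numbers rest on the structures optimised at B3LYP-D3(BJ)/def2-SVP; one definition serves both members: right-hand side less left-hand side, taken between the separate, relaxed molecules of the two sides.

For the reaction energy at B3LYP/def2-SVP the calculation returns 4.0 kcal/mol for the methylthio member and 1.9 kcal/mol for the methyl member; the methyl member's reaction energy is the lower of the two, by 2.1 kcal/mol.

At B3LYP-D3(BJ)/def2-SVP, -6.0 kcal/mol is computed as the reaction energy of the methylthio member, -7.6 kcal/mol as that of the methyl member: the methyl member is lower in reaction energy by 1.6 kcal/mol.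

Run the methyl member's reaction forwards and the methylthio member's backwards, on paper: the energy of that exchange is the methyl member's reaction energy less the methylthio member's.

From B3LYP/def2-SVP to B3LYP-D3(BJ)/def2-SVP, -10.0 kcal/mol is the shift of the methylthio member's reaction energy and -9.5 kcal/mol that of the methyl member's: the difference goes from -2.1 kcal/mol to -1.6 kcal/mol, a change of 0.5 kcal/mol.

From 277 reactions of this class 319 pairs were formed and counted: a reaction energy shifts by 10.3 kcal/mol in the median, a difference by 1.0 kcal/mol (sizes only); eight in ten differences change by 2.0 kcal/mol at most; of 261 pairs with a lower member at B3LYP/def2-SVP, that member is still the lower at B3LYP-D3(BJ)/def2-SVP in 209, the other one in 1, and the call is too close in 51; this pair was itself counted for the class.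

Looking ahead to the next pair of this class, take the difference at B3LYP-D3(BJ)/def2-SVP to be its value at B3LYP/def2-SVP: within 2.0 kcal/mol of that value eight times out of ten; of the 261 ranked pairs the ranking survives in 209; one reaction energy alone shifts by 10.3 kcal/mol in the median, at least double the 1.0 kcal/mol of a difference; the 2.0 kcal/mol reflects how the differences scatter, not how accurate either level is.

This pair: a change of 0.5 kcal/mol in the difference, within the 2.0 kcal/mol that covers eight pairs in ten; the ranking is the same both times: the methyl member lies lower at B3LYP/def2-SVP and at B3LYP-D3(BJ)/def2-SVP.

How often such an estimate holds was counted on some computed cases of the class; for further cases it may hold less often.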